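Start with what the drawing allows. In `C/[N:1]=[C:9](/[O:6][c:8]1ccccc1)c1ccc(C#N)cc1` a phenyl ring hangs on O6 through its carbon C8, N1 carries a methyl group, and C9 joins O6 to N1. The partner `C/[N:1]=[C:9](/[O:6][c:8]1ccccc1)C(F)(F)F` has all of this too. One thing differs: the group on C9, a 4-cyanophenyl group in one member and a trifluoromethyl group in the other. That carbon stands next to both N1 and O6.

The step moves the phenyl ring from oxygen to nitrogen. C8-N1 forms and C8-O6 breaks, while C9-N1 drops to a single bond and O6-C9 rises to a double bond. The products are `CN(C(=O)c1ccc(C#N)cc1)c1ccccc1` and `CN(C(=O)C(F)(F)F)c1ccccc1`.

So what can a change on C9 do to a step played out at C8, N1 and O6? The forecaster reasoned that N1 has to attack C8 as a nucleophile. It reasoned that a trifluoromethyl group bonded directly to C9 would deplete the nitrogen lone pair heavily. The forecaster expected the 4-cyanophenyl group to pull more mildly through its ring. That ring should also spread some of the charge as the carbonyl forms. The forecaster expected the 4-cyanophenyl member to have the lower barrier, and it expected a clear gap between the two members.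

Energies are needed now: barriers are counted from the reactant at its lowest located minimum; unless something else is named they are given in electronic energy, in the gas phase, at ωB97M-V/def2-TZVP//B3LYP-D3(BJ)/def2-SVP. The blind forecast that the 4-cyanophenyl member would have the lower barrier holds: the barrier in electronic energy above the reactant at its lowest located minimum at ωB97M-V/def2-TZVP//B3LYP-D3(BJ)/def2-SVP in the gas phase for the 4-cyanophenyl member, 41.5 kcal/mol, is lower than that for the trifluoromethyl member, 43.6 kcal/mol. How wide is the gap between the two barriers? The barrier in electronic energy above the reactant at its lowest located minimum at ωB97M-V/def2-TZVP//B3LYP-D3(BJ)/def2-SVP in the gas phase of the trifluoromethyl member lies 2.1 kcal/mol above that of the 4-cyanophenyl member. The blind forecast of 4.0 kcal/mol for the gap by which the 4-cyanophenyl member would lie below the other, both barriers taken in electronic energy above the reactant at its lowest located minimum at ωB97M-V/def2-TZVP//B3LYP-D3(BJ)/def2-SVP in the gas phase, came out 1.9 kcal/mol too large, which counts as a hit.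

A sceptic wants a second reading of the same pair of barriers, and the calculation supplies one: the barrier in electronic energy above the reactant at its lowest located minimum at B3LYP-D3(BJ)/def2-SVP in the gas phase for the 4-cyanophenyl member, 40.5 kcal/mol, is lower than that for the trifluoromethyl member, 43.7 kcal/mol.

The atoms come next. The question is where C8-N1 and C8-O6 stand at each saddle point, and for that a convention is needed: by bond order is meant the Wiberg bond order in the IAO basis, by charge the IAO charge, at B3LYP-D3(BJ)/def2-SVP.

The group on C9 stands next to N1, and the forming bond at that nitrogen is the place to look. C8-N1 at the transition state of the trifluoromethyl member, 1.93 Å, is longer than that bond at the transition state of the 4-cyanophenyl member, 1.84 Å. And the bond that breaks at O6, on the other side of C9? C8-O6 at the transition state of the trifluoromethyl member, 1.81 Å, is longer than that bond at the transition state of the 4-cyanophenyl member, 1.71 Å.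

How evenly do the two bonds change in the trifluoromethyl member? At the transition state of the trifluoromethyl member, C8-O6 and C8-N1 are about equally far along. Where does each saddle point lie on the path? The transition state is central in both members. What of the charges on the reacting atoms? The two members are about the same in the charge on C8, the charge on O6 and the charge on N1, all at the transition state. And where does the step end? The reaction energy in electronic energy between the separate, relaxed molecules of the two sides at ωB97M-V/def2-TZVP//B3LYP-D3(BJ)/def2-SVP in the gas phase for the 4-cyanophenyl member, -20.7 kcal/mol, and that for the trifluoromethyl member, -21.6 kcal/mol, are about the same.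

Does the C8-N1 distance at the transition state go along with the barrier in this pair?

In this pair the lower barrier in electronic energy above the reactant at its lowest located minimum at ωB97M-V/def2-TZVP//B3LYP-D3(BJ)/def2-SVP in the gas phase goes with the shorter C8-N1 distance at the transition state.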